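`CC(C)(C)O/[CH:1]=[CH:6]/[CH2:9][O:8][CH:3]=[CH2:2]`

I start with the ring. Six atoms carry all the change: C1, C2, C3, O8, C9, C6. In the calculation they stand as a ring of six atoms at the transition state, in a chair shape. I keep that ring in mind and go round it.

The reactant is `CC(C)(C)O/[CH:1]=[CH:6]/[CH2:9][O:8][CH:3]=[CH2:2]`. I read it from the tert-butoxy end. The oxygen of that group sits on C1. C1 is doubly bonded to C6. C6 carries the methylene carbon C9. C9 is bonded to O8. O8 is bonded to C3, and C3 is doubly bonded to the terminal carbon C2. The chain has two ends, C1 and C2, with no bond between them.

The product is `CC(C)(C)O[C@@H:1]([CH2:2][CH:3]=[O:8])[CH:6]=[CH2:9]`. Now C1 bears the tert-butoxy group, the vinyl group and the new methylene arm. I list the changes one by one. C2-C1 forms. O8-C9 breaks. C3-O8 rises to a double bond, and that gives the aldehyde. C9-C6 rises to a double bond, and that gives the vinyl group. C2-C3 drops to a single bond. C6-C1 drops to a single bond. One bond forms, one breaks, four shift their order. C1 becomes a stereocentre.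

What is open? Do C2-C1 and O8-C9 change side by side, or one after the other? Where on the path does the transition state lie? How high is the climb?

I need conventions before any number. For the bonds, the charges are IAO charges and the bond orders are of Wiberg's kind, in the IAO basis. For the energies, the level is B3LYP-D3(BJ)/def2-SVP in the gas phase and the energies are given in electronic energy, unless something else is named; a barrier is counted from the minimum at the reactant end of the path.

Now I walk the path from the reactant end. I watch two things: the gap between the chain ends C2 and C1, and the link from the methylene carbon C9 to the ether oxygen O8. I stop on the way up, where 24% into the stretch of the path in which the bonds change, the electronic energy at B3LYP-D3(BJ)/def2-SVP in the gas phase stands at 21.3 kcal/mol above the minimum at the reactant end of the path; C2-C1 is 2.59 Å long (bond order 0.12), O8-C9 is 1.82 Å long (0.58).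

I move on and ask where the top is. According to the calculation, the transition state lies at 42% of the stretch of the path in which the bonds change. I take the height there as a barrier of 24.8 kcal/mol in electronic energy above the minimum at the reactant end of the path at B3LYP-D3(BJ)/def2-SVP in the gas phase. Single-point energies on the same geometries give a barrier of 30.7 kcal/mol in electronic energy above the minimum at the reactant end of the path at ωB97M-V/def2-TZVP//B3LYP-D3(BJ)/def2-SVP in the gas phase.

I go over the top. On the product side I look at the same two contacts again. How close have the chain ends come? What remains between the oxygen and its former methylene partner? I stop at a point where 74% into the stretch of the path in which the bonds change, the electronic energy at B3LYP-D3(BJ)/def2-SVP in the gas phase stands at 15.4 kcal/mol above the minimum at the reactant end of the path; C2-C1 is 2.02 Å long (bond order 0.66), O8-C9 is 2.37 Å long (0.08).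

One question remains, the sequence of the two events. Both points are there for the reader to compare, bond by bond. Followed over the whole stretch, along the path C2-C1 lags behind O8-C9.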